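What is the barrier of the step `Fc1cc(F)cc(/[CH:7]=[CH:4]\[CH2:5][SiH3:8])c1>>Fc1cc(F)cc([C@@H:7]([CH:4]=[CH2:5])[SiH3:8])c1`, and how far does its number depend on what is counted?

The bond Si8-C7 forms and the bond Si8-C5 breaks. In the same step, C5-C4 rises to a double bond and C4-C7 drops to a single bond. Si8 thus travels from one end of the three-carbon chain C5, C4, C7 to the other, and it arrives at the carbon that bears the difluorinated ring. The step drawn here, read from left to right, is a 1,3-silyl shift of an allylsilane.

Two matters are open. How high is the saddle point between the two minima? And how much does that figure move when the kind of energy, the level or the medium changes?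

Unless something else is named, an energy here is an electronic energy at ωB97M-V/def2-TZVP on geometries from B3LYP-D3(BJ)/def2-SVP in the gas phase, and a barrier is counted from the reactant at its lowest located minimum. The step carries a 47.9 kcal/mol barrier in electronic energy above the reactant at its lowest located minimum at ωB97M-V/def2-TZVP//B3LYP-D3(BJ)/def2-SVP in the gas phase.

The first term to add is zero-point energy. Zero-point energy is the vibrational energy that a molecule keeps even in its lowest vibrational state. With this term, the step carries a 46.7 kcal/mol barrier in electronic energy with zero-point energy above the reactant at its lowest located minimum at ωB97M-V/def2-TZVP//B3LYP-D3(BJ)/def2-SVP in the gas phase. The geometries' own method offers a second comparison. Going from electronic energy to electronic energy with zero-point energy at B3LYP-D3(BJ)/def2-SVP in the gas phase lowers the barrier, counted from the reactant at its lowest located minimum, by 1.2 kcal/mol.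

Enthalpy comes next, and the step carries a 46.4 kcal/mol barrier in enthalpy above the reactant at its lowest located minimum at ωB97M-V/def2-TZVP//B3LYP-D3(BJ)/def2-SVP in the gas phase. Going from electronic energy to enthalpy at B3LYP-D3(BJ)/def2-SVP in the gas phase lowers the barrier, counted from the reactant at its lowest located minimum, by 1.5 kcal/mol.

Free energy is the next kind, and the calculation arrives at a 47.6 kcal/mol barrier in free energy (harmonic, 1 atm) above the reactant at its lowest located minimum at ωB97M-V/def2-TZVP//B3LYP-D3(BJ)/def2-SVP in the gas phase. Going from electronic energy to free energy (harmonic, 1 atm) at B3LYP-D3(BJ)/def2-SVP in the gas phase moves the barrier, counted from the reactant at its lowest located minimum, by 0.3 kcal/mol, which counts as about the same.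

The low modes are the next choice, and their separate treatment gives a 47.4 kcal/mol barrier in free energy (low modes after Grimme, 1 atm) above the reactant at its lowest located minimum at ωB97M-V/def2-TZVP//B3LYP-D3(BJ)/def2-SVP in the gas phase. Going from electronic energy to free energy (low modes after Grimme, 1 atm) at B3LYP-D3(BJ)/def2-SVP in the gas phase moves the barrier, counted from the reactant at its lowest located minimum, by 0.5 kcal/mol, which counts as about the same.

The standard state is the last choice among the kinds of energy. With harmonic modes, the step carries a 47.6 kcal/mol barrier in free energy (harmonic, 1 M) above the reactant at its lowest located minimum at ωB97M-V/def2-TZVP//B3LYP-D3(BJ)/def2-SVP in the gas phase. With the low modes treated apart, it carries a 47.4 kcal/mol barrier in free energy (low modes after Grimme, 1 M) above the reactant at its lowest located minimum at ωB97M-V/def2-TZVP//B3LYP-D3(BJ)/def2-SVP in the gas phase.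

What happens when the geometries stay and the level changes? The barrier in electronic energy above the reactant at its lowest located minimum in the gas phase, always with the saddle point and the minima on both sides as optimised at B3LYP-D3(BJ)/def2-SVP, comes to 48.0 kcal/mol at B3LYP-D3(BJ)/def2-SVP, 48.1 kcal/mol at M06-2X/6-31G(d), 50.3 kcal/mol at ωB97X-D/6-311+G(d,p), 48.6 kcal/mol at ωB97X-D/def2-TZVP and 47.9 kcal/mol at ωB97M-V/def2-TZVP. Each of these can be set against the level of the geometries. In electronic energy in the gas phase, the change from B3LYP-D3(BJ)/def2-SVP to M06-2X/6-31G(d)//B3LYP-D3(BJ)/def2-SVP moves the barrier, counted from the reactant at its lowest located minimum, by 0.1 kcal/mol, which counts as about the same. In electronic energy in the gas phase, the change from B3LYP-D3(BJ)/def2-SVP to ωB97X-D/6-311+G(d,p)//B3LYP-D3(BJ)/def2-SVP raises the barrier, counted from the reactant at its lowest located minimum, by 2.3 kcal/mol. In electronic energy in the gas phase, the change from B3LYP-D3(BJ)/def2-SVP to ωB97X-D/def2-TZVP//B3LYP-D3(BJ)/def2-SVP moves the barrier, counted from the reactant at its lowest located minimum, by 0.6 kcal/mol, which counts as about the same.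

The medium is the last variable. Going from the gas phase to a conductor-like polarizable continuum model of toluene at B3LYP-D3(BJ)/def2-SVP, in electronic energy, moves the barrier, counted from the reactant at its lowest located minimum, by 0.6 kcal/mol, which counts as about the same. Going from the gas phase to the SMD (solvation model based on density) continuum model of toluene at B3LYP-D3(BJ)/def2-SVP, in electronic energy, moves the barrier, counted from the reactant at its lowest located minimum, by 0.0 kcal/mol, which counts as about the same. The other solvent brings two further comparisons. Going from the gas phase to a conductor-like polarizable continuum model of acetonitrile at B3LYP-D3(BJ)/def2-SVP, in electronic energy, lowers the barrier, counted from the reactant at its lowest located minimum, by 1.2 kcal/mol. Going from the gas phase to the SMD (solvation model based on density) continuum model of acetonitrile at B3LYP-D3(BJ)/def2-SVP, in electronic energy, moves the barrier, counted from the reactant at its lowest located minimum, by 0.8 kcal/mol, which counts as about the same.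

Where does the step lead? The path has a reaction energy in electronic energy between the minima at the two ends of the path at B3LYP-D3(BJ)/def2-SVP in the gas phase that comes to 4.0 kcal/mol. The path also has a reaction energy in electronic energy between the minima at the two ends of the path at ωB97M-V/def2-TZVP//B3LYP-D3(BJ)/def2-SVP in the gas phase that comes to 2.8 kcal/mol.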